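The ring in which the bonds change, in the step `C[N-:1][N+:3]#[C:6]C(F)(F)F.COC[C:7]#[N:4]>>COC[c:7]1[n:1](C)[n:3][c:6](C(F)(F)F)[n:4]1`, holds five reacting atoms at the saddle point: N1, N3 and C6 from one molecule, C7 and N4 from the other. The step drawn here, read from left to right, is a 1,3-dipolar cycloaddition of a nitrile imine to a nitrile. On the left, N1 carries a methyl group and a formal negative charge, N3 carries a formal positive charge, and C6, triple-bonded to N3, bears the trifluoromethyl group. The other molecule has a cyano group, C7 triple-bonded to N4, and C7 bears the methoxymethyl group. Two bonds form, C6-N4 and N1-C7, and the drawn product holds a five-membered ring of three nitrogen atoms and two carbon atoms.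

The saddle point and the minima on both sides were optimised at B3LYP-D3(BJ)/def2-SVP in the gas phase; each further level in this account is a single point on those geometries. How high is the barrier at the geometry's own level, what does each further level give, and how far does each stand from the first?

Barriers are counted from the complex of the two partners; unless something else is named they are given in electronic energy, in the gas phase, at B3LYP-D3(BJ)/def2-SVP. The optimised saddle point has a barrier of 11.4 kcal/mol in electronic energy above the complex of the two partners at B3LYP-D3(BJ)/def2-SVP in the gas phase. With the dispersion term removed, the calculation on those geometries shows a barrier of 12.3 kcal/mol in electronic energy above the complex of the two partners at B3LYP/def2-SVP//B3LYP-D3(BJ)/def2-SVP in the gas phase. Keeping that term and turning to the second basis set, the calculation has a barrier of 12.3 kcal/mol in electronic energy above the complex of the two partners at B3LYP-D3(BJ)/def2-TZVP//B3LYP-D3(BJ)/def2-SVP in the gas phase. The next pair of levels opens with a barrier of 10.0 kcal/mol in electronic energy above the complex of the two partners at PBE0-D3(BJ)/def2-SVP//B3LYP-D3(BJ)/def2-SVP in the gas phase, and its second member shows a barrier of 10.9 kcal/mol in electronic energy above the complex of the two partners at PBE0-D3(BJ)/def2-TZVP//B3LYP-D3(BJ)/def2-SVP in the gas phase. The final level on the same geometries comes to a barrier of 13.0 kcal/mol in electronic energy above the complex of the two partners at ωB97M-V/def2-TZVP//B3LYP-D3(BJ)/def2-SVP in the gas phase.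

And the reaction energies? The geometry's own level has a -81.4 kcal/mol reaction energy in electronic energy between the minima at the two ends of the path at B3LYP-D3(BJ)/def2-SVP in the gas phase. The two levels that open the series show a -80.9 kcal/mol reaction energy in electronic energy between the minima at the two ends of the path at B3LYP/def2-SVP//B3LYP-D3(BJ)/def2-SVP in the gas phase and a -75.3 kcal/mol reaction energy in electronic energy between the minima at the two ends of the path at B3LYP-D3(BJ)/def2-TZVP//B3LYP-D3(BJ)/def2-SVP in the gas phase. The next pair shows a -93.8 kcal/mol reaction energy in electronic energy between the minima at the two ends of the path at PBE0-D3(BJ)/def2-SVP//B3LYP-D3(BJ)/def2-SVP in the gas phase and a -88.6 kcal/mol reaction energy in electronic energy between the minima at the two ends of the path at PBE0-D3(BJ)/def2-TZVP//B3LYP-D3(BJ)/def2-SVP in the gas phase. The final level has a -85.9 kcal/mol reaction energy in electronic energy between the minima at the two ends of the path at ωB97M-V/def2-TZVP//B3LYP-D3(BJ)/def2-SVP in the gas phase.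

How far, then, does each barrier stand from that of the geometry's own level? For the dispersion term, at B3LYP-D3(BJ)/def2-SVP, in electronic energy, the D3(BJ) dispersion term moves the barrier, counted from the complex of the two partners, by 0.9 kcal/mol, which counts as about the same. Taking the levels in the order used above, set against B3LYP-D3(BJ)/def2-SVP, B3LYP-D3(BJ)/def2-TZVP//B3LYP-D3(BJ)/def2-SVP moves the barrier, counted from the complex of the two partners, by 0.9 kcal/mol, which counts as about the same, both in electronic energy in the gas phase. Next, set against B3LYP-D3(BJ)/def2-SVP, PBE0-D3(BJ)/def2-SVP//B3LYP-D3(BJ)/def2-SVP lowers the barrier, counted from the complex of the two partners, by 1.4 kcal/mol, both in electronic energy in the gas phase. Then, set against B3LYP-D3(BJ)/def2-SVP, PBE0-D3(BJ)/def2-TZVP//B3LYP-D3(BJ)/def2-SVP moves the barrier, counted from the complex of the two partners, by 0.5 kcal/mol, which counts as about the same, both in electronic energy in the gas phase. Finally, set against B3LYP-D3(BJ)/def2-SVP, ωB97M-V/def2-TZVP//B3LYP-D3(BJ)/def2-SVP raises the barrier, counted from the complex of the two partners, by 1.6 kcal/mol, both in electronic energy in the gas phase.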